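In the six-membered ring of `O=c1[cH:5][cH:2][cH:4][cH:6]o1`, C6 is bonded to the ring oxygen and C5 to the ring carbonyl carbon, while C2 and C4 carry hydrogen alone and lie between them. In `O=C/[CH:9]=[CH:7]/C(F)(F)F`, C9 carries the aldehyde group and C7 carries the trifluoromethyl group. The whole step is `O=c1o[cH:6][cH:4][cH:2][cH:5]1.O=C/[CH:9]=[CH:7]/C(F)(F)F>>O=C[C@@H:9]1[C@@H:6]2OC(=O)[C@@H:5]([CH:2]=[CH:4]2)[C@H:7]1C(F)(F)F`. Two bonds form, C5-C7 and C6-C9. C7-C9, C4-C6 and C5-C2 drop to single bonds, and C2-C4 rises to a double bond. In the product as drawn, C5 and C6 are linked by three bridges: the ring oxygen with the carbonyl carbon, C2-C4, and C7-C9.

As drawn, from left to right, this step is a Diels-Alder reaction of a 2-pyrone with an alkene.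

The forecaster reasoned that the aldehyde group would draw electron density from C9 and the trifluoromethyl group from C7. It reasoned that the ester group of the pyrone would leave the electronic match only moderate. It expected a barrier shaped by that match and by the two new bonds. The forecaster reasoned that the aldehyde group would stabilise negative charge developing at C9. It reasoned that the trifluoromethyl group would make C7 the more electrophilic site. It concluded that C5-C7 should form ahead of C6-C9. The transition state should sit at the centre of the path. The forecaster expected one stage, with one transition state and no intermediate.

Unless something else is named, barriers are counted from the complex of the two partners and given in electronic energy, in the gas phase, at B3LYP-D3(BJ)/def2-SVP. For C5-C7 and C6-C9, the bond orders are of Wiberg's kind, in the IAO basis.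

How far apart do C5 and C7 stand, and C6 and C9, on the climb? 23% into the stretch of the path in which the bonds change, the electronic energy at B3LYP-D3(BJ)/def2-SVP in the gas phase stands at 15.0 kcal/mol above the complex of the two partners; C5-C7 is 2.47 Å long (bond order 0.13), C6-C9 is 2.52 Å long (0.10).

Where does the transition state lie? 51% of the stretch of the path in which the bonds change lies before the transition state. The blind forecast that the transition state would be central holds: judged by how far the bond changes have come at the transition state, 40% on average (under 40% early, over 60% late), the transition state is central; the per cent of the stretch says where it lies on the way, which is another measure.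

How high does it stand? The calculation gives a 24.4 kcal/mol barrier above the complex of the two partners, in electronic energy at ωB97M-V/def2-TZVP//B3LYP-D3(BJ)/def2-SVP in the gas phase. Beside it stands a 21.4 kcal/mol barrier above the complex of the two partners, in electronic energy at B3LYP-D3(BJ)/def2-SVP in the gas phase. The blind forecast of 18.0 kcal/mol for the barrier in electronic energy above the complex of the two partners at B3LYP-D3(BJ)/def2-SVP in the gas phase proved 3.4 kcal/mol too low.

Do C5-C7 and C6-C9 change together or one after the other? C5-C7 is half changed at 55% of the stretch of the path in which the bonds change, and C6-C9 is half changed at 59% of that stretch. The blind forecast that C5-C7 would change before C6-C9 along the path stays open: the calculation does not settle it.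

In how many stages does the path run? The forecast that the path would run in one stage holds: along the path the bonds change in one stage.

What do C5-C7 and C6-C9 look like near the close of the stretch? 96% into the stretch of the path in which the bonds change, the electronic energy at B3LYP-D3(BJ)/def2-SVP in the gas phase stands at 7.4 kcal/mol below the complex of the two partners; C5-C7 is 1.67 Å long (bond order 0.89), C6-C9 is 1.68 Å long (0.88). At 96% of that stretch the path is not yet at its end: the energy there lies 8.7 kcal/mol above the minimum at the product end of the path. The step has a reaction energy that comes to -16.1 kcal/mol between the minima at the two ends of the path, in electronic energy at B3LYP-D3(BJ)/def2-SVP in the gas phase.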